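`F[C:7]F.C[C:5]1=[CH:2]CCC1=O>>C[C@:5]12C(=O)CC[C@H:2]1[C:7]2(F)F`

`F[C:7]F.CO[C:5]1=[CH:2]CCC1=O>>CO[C@@:5]12C(=O)CC[C@@H:2]1[C:7]2(F)F`

One class holds both reactions shown: taken from left to right as drawn, either one is an addition of a singlet carbene to an alkene (cyclopropanation).

The single change between the two structures is the group on C5: a methyl group in the methyl member, a methoxy group in the methoxy member. The left-hand side of each reaction holds two separate molecules. One is the carbene `F[C:7]F`, whose carbon C7 carries two fluorine atoms. The other is a cyclic ketone with a five-membered ring, `C[C:5]1=[CH:2]CCC1=O` in the methyl member and `CO[C:5]1=[CH:2]CCC1=O` in the methoxy member; its ring contains the double bond C5-C2, and C5 is joined to the carbonyl carbon. The right-hand side of each reaction holds one molecule, `C[C@:5]12C(=O)CC[C@H:2]1[C:7]2(F)F` in the methyl member and `CO[C@@:5]12C(=O)CC[C@@H:2]1[C:7]2(F)F` in the methoxy member. Two bonds form, C7-C5 and C7-C2, and no bond breaks. C5-C2 drops to a single bond. C5, C2 and C7 now make up a three-membered ring, which shares C5-C2 with the five-membered ring. The changed group sits directly on C5, an atom whose bonds change, on both sides of each reaction: the methyl group is attached through its carbon, the methoxy group through its oxygen. On the left-hand side, C5 is an end of the double bond; on the right-hand side, it is a ring atom shared by both rings and bonded to C7.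

Only the kind of energy changes; level and medium stay B3LYP-D3(BJ)/def2-SVP and the gas phase; the same structures, optimised at B3LYP-D3(BJ)/def2-SVP, are used for both kinds of energy, and the harmonic frequencies come from that level; both reaction energies are defined alike: the difference between the separate, relaxed molecules of the two sides, with the left-hand side subtracted; reaction energies are ranked with their signs, the more negative being the lower, and not ranked at 1.0 kcal/mol or less apart; free energy is meant at 298.15 K, with each molecule as an ideal gas at 1 atm; a product that is one molecule has less free motion than the two reactants had, and only the free energy counts that loss of entropy. The reaction energies in electronic energy are -50.4 kcal/mol (the methyl member) and -45.7 kcal/mol (the methoxy member); the two differ by 4.7 kcal/mol, with the methyl member the lower. For the reaction energy in free energy the calculation returns -33.4 kcal/mol for the methyl member and -29.3 kcal/mol for the methoxy member: the methyl member is lower in reaction energy by 4.1 kcal/mol. Subtracting the methyl member's reaction energy from the methoxy member's gives the energy of a formal exchange: the methoxy member's reaction forwards, the methyl member's backwards. On going from electronic energy to free energy the reaction energy of the methyl member shifts by +17.0 kcal/mol, the one of the methoxy member by +16.4 kcal/mol; with its sign, the difference is +4.7 kcal/mol before and +4.1 kcal/mol after the change, 0.6 kcal/mol apart. For this class the count runs over 108 pairs, which draw on 79 reactions: the median shift of a reaction energy is 16.6 kcal/mol in size, the median change of a difference 0.3 kcal/mol; eight in ten differences change by 0.6 kcal/mol or less; a lower member can be named in electronic energy in 67 pairs: in free energy the same member is lower in 61, the other in none, and the call is too close in 6; this pair was itself counted for the class. In the case of one more pair from this class, the difference in electronic energy serves as the estimate in free energy, to within 0.6 kcal/mol eight times out of ten; of the 67 ranked pairs the ranking survives in 61; single reaction energies are shifted at least twice as much, 16.6 kcal/mol against 0.3 kcal/mol in the median; whether the harmonic treatment is right in itself, these counts do not say. Carried over unchanged, this pair's difference would be off by 0.6 kcal/mol, within the 0.6 kcal/mol allowed; the ranking is the same both times: the methyl member lies lower in electronic energy and in free energy.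

How often such an estimate holds was counted on some computed cases of the class; for further cases it may hold less often.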